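`[F:4][C:1][F:7].CC(C)(c1cccc(Cl)c1)[C:6]#[CH:2]`

Notes to self on this step. C1 carries the two fluorines, F4 and F7, and nothing else. C2 is the terminal alkyne carbon and bears a hydrogen. C6 is the inner alkyne carbon, joined to a quaternary carbon that holds two methyl groups and an aryl ring with one chlorine on it.

The step as drawn: `[F:4][C:1][F:7].CC(C)(c1cccc(Cl)c1)[C:6]#[CH:2]>>CC(C)(c1cccc(Cl)c1)[C:6]1=[CH:2][C@@:1]1([F:4])[F:7]`

As drawn, from left to right, this step is an addition of a singlet carbene to an alkyne (a cyclopropene forms).

Two bonds form, C1-C2 and C1-C6. C2-C6 is drawn triple on the left and double on the right. The drawn product holds a three-membered ring.

Now what the structures alone suggested to the forecaster. The forecaster reasoned that the fluorine lone pairs donated into the empty orbital on C1 and stabilised the carbene. Some of that stabilisation should be given up as the bonds form, and a real barrier should result. It guessed a value for that barrier from the prereactive complex. The forecaster pictured the carbene leaning toward one alkyne carbon and swinging into place as both bonds completed. The forecaster reasoned that C2 was open and that C6 was shielded by the quaternary carbon. C1-C2 should therefore change before C1-C6. The transition state should be early because the step should be strongly exothermic and the carbene a stabilised one, though the forecaster was mistaken in that second reason: stabilising a carbene tends to make the transition state later. The path should run in one stage, through one transition state, with no distinct intermediate.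

Conventions for what comes next: energies are given in electronic energy at B3LYP-D3(BJ)/def2-SVP in the gas phase, unless something else is named, and a barrier is counted from the complex of the two partners. By bond order is meant the Wiberg bond order in the IAO basis.

Where does the transition state lie? The transition state comes at 43% of the stretch of the path in which the bonds change. Take the distances from C1 to its two partners, C2 and C6, there: at 43% of the stretch of the path in which the bonds change the electronic energy at B3LYP-D3(BJ)/def2-SVP in the gas phase is 10.0 kcal/mol above the complex of the two partners, with C1-C2 at 2.50 Å (bond order 0.35), C1-C6 at 1.97 Å (0.40). On the position of this saddle point, the blind forecast that the transition state would be early holds: the two forming bonds have made 36% of their change in bond order at the transition state, on average: by that measure (under 40% early, over 60% late) it is early; where it lies on the way, in per cent of the stretch, is another measure.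

How high is the climb? The computed result is a barrier in electronic energy above the complex of the two partners at ωB97M-V/def2-TZVP//B3LYP-D3(BJ)/def2-SVP in the gas phase that comes to 14.8 kcal/mol. Beside it, the calculation has a barrier in electronic energy above the complex of the two partners at B3LYP-D3(BJ)/def2-SVP in the gas phase that comes to 10.0 kcal/mol. The blind forecast of 12.0 kcal/mol for the barrier in electronic energy above the complex of the two partners at B3LYP-D3(BJ)/def2-SVP in the gas phase was 2.0 kcal/mol too high, which counts as a hit.

Do the two new bonds change together or one after the other? C1-C2 is half changed at 54% of the stretch of the path in which the bonds change, and C1-C6 is half changed at 48% of that stretch. The blind forecast that C1-C2 would change before C1-C6 along the path has the numbers leaning against it: they put C1-C6 ahead, though not by enough on every measure for a firm call. As for the shape of the whole course, the forecast that the path would run in one stage holds: the path has a single stage.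

Then, for C1-C2 and C1-C6 again, at 97% of the stretch of the path in which the bonds change the electronic energy at B3LYP-D3(BJ)/def2-SVP in the gas phase is 24.1 kcal/mol below the complex of the two partners, with C1-C2 at 1.74 Å (bond order 0.86), C1-C6 at 1.42 Å (1.04).

The point at 97% of that stretch is not the path's end: its energy stands 29.3 kcal/mol above the minimum at the product end of the path. The calculation gives a reaction energy in electronic energy between the minima at the two ends of the path at B3LYP-D3(BJ)/def2-SVP in the gas phase that comes to -53.4 kcal/mol.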